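On the ring of `C[C@@H:8]1[CH:6]=[C:4](c2ccc(C#N)cc2)[CH2:1][N:5]=[N:7]1` the substituents are easy to place. C8 carries the methyl group and one hydrogen, and it is the one stereocentre in the molecule. Its neighbours in the ring are N7 and C6. C6 carries a single hydrogen. C4, the other end of the ring's carbon-carbon double bond, carries the aryl group: a benzene ring with a cyano group at the para position. C1 is a plain methylene with two hydrogens, and it stands between C4 and N5. N5 and N7 are joined by a double bond and carry no substituents. Walk round the ring and you count six atoms: four carbons and two nitrogens.

The whole change is written `C[C@@H:8]1[CH:6]=[C:4](c2ccc(C#N)cc2)[CH2:1][N:5]=[N:7]1>>C/[CH:8]=[CH:6]/[C:4](c1ccc(C#N)cc1)=[CH2:1].[N:5]#[N:7]`. C8-N7 breaks and C1-N5 breaks, the ring opens, and the two nitrogens leave as dinitrogen, `[N:5]#[N:7]`, with N5-N7 rising to a triple bond. The four ring carbons stay joined in a chain: C8-C6 rises to a double bond and C4-C1 rises to a double bond, while C6-C4 drops to a single bond.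

The product is the open-chain diene `[CH2:1]=[C:4](/[CH:6]=[CH:8]/C)c1ccc(C#N)cc1`, and every group stays on its carbon. C8 is one end of the diene and keeps the methyl group. The diene has no stereocentre, and its double bond at the methyl end is drawn in the trans form. C6 keeps its hydrogen. C4 is an inner carbon of the diene and keeps the aryl group, with the cyano group still para on the benzene ring. C1 is the other end of the diene, a bare methylene terminus. So the diene has a methyl group at one end, an unsubstituted methylene at the other, and the aryl group on the inner carbon next to that methylene.

This reaction's class has a card, which rests on 36 reactions of our own computing; each is, as drawn, a retro-Diels-Alder loss of dinitrogen from a 3,6-dihydropyridazine to a diene, and has a path that joins its two ends; all of them are computed here along the path that forms the new stereogenic double bond in the (E) form, start from a 3,6-dihydropyridazine with groups beside nitrogen and on the double bond, and vary in the group on a double-bond carbon of 3,6-dihydropyridazine, with a fixed methyl group on the saturated ring carbon on the far side of the double bond; this reaction, of which the same holds, is not among them. Energies are electronic energies at ωB97M-V/def2-TZVP//B3LYP-D3(BJ)/def2-SVP in the gas phase; a barrier counts from the minimum at the reactant end of the path. On the card the middle eight tenths of the barriers run from 11.6 kcal/mol to 12.9 kcal/mol, around a median of 12.3 kcal/mol: that median is the estimate for this reaction. With each member left out in turn, the median of the others misses its barrier by 0.5 kcal/mol on the mean and comes within two kcal/mol for 97% of them. For this reaction the calculation gives a barrier of 12.0 kcal/mol. This barrier lies inside the span in which eight of ten of the card's barriers lie. At 0.3 kcal/mol too high, the estimate's miss is about as large as the card's mean error of 0.5 kcal/mol. At the saddle point, for C8-N7 eight of ten of the card's reactions have 1.84 Å to 1.90 Å; their median, the estimate, is 1.88 Å, and the calculation gives 1.90 Å, 0.02 Å from it; for C1-N5 eight of ten of the card's reactions have 1.74 Å to 1.81 Å; their median, the estimate, is 1.78 Å, and the calculation gives 1.75 Å, 0.03 Å from it. As judged by how far its bonds have changed, the saddle point is early.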